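How far does a barrier depend on the kind of calculation behind it, and what should I allow for on the next step of the same class?

Begin with what the drawing shows in `C[C:8](C)=[CH2:5].[H]/[N:6]=[C:2](\C)O>>C[C:8]1(C)[NH:6][C:2](C)(O)[CH2:5]1`: C8 carries two methyl groups and its double-bond partner C5 is a methylene end, while C2 carries a methyl group and a hydroxyl group and its double-bond partner N6 carries one hydrogen. The class of this step gathers steps that start from two molecules, drawn from a public data set and recomputed alike, in each of which, as here, a carbon-carbon bond forms, a carbon-nitrogen bond forms, a carbon-carbon double bond becomes a single bond and a carbon-nitrogen double bond becomes a single bond. For the class it counts which bonds change and which of them share an atom, nothing else in the molecules; no member has more than 10 non-hydrogen atoms.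

Now to this step itself. One molecule is isobutene, and the other is acetimidic acid, a tautomer of acetamide. The labels tell us which end of one double bond meets which end of the other. The methylene end C5 is joined to C2, and C2-C5 is the new carbon-carbon bond. The dimethyl-bearing end C8 is joined to N6, and N6-C8 is the new carbon-nitrogen bond. In the same step C8-C5 drops to a single bond, and C2-N6 drops to a single bond. The product, `C[C:8]1(C)[CH2:5][C:2](C)(O)[NH:6]1`, is an azetidine, with a new ring of four atoms: three carbons and one nitrogen. In it C2 bears a methyl group, a hydroxyl group, N6 and C5; C8 bears two methyl groups, N6 and C5.

Electronic energies in the gas phase, barriers from the separated molecules; both levels on geometries from B3LYP-D3(BJ)/def2-SVP. +3.1 kcal/mol: by so much this step's barrier moves from B3LYP-D3(BJ)/def2-SVP, 58.9 kcal/mol, to ωB97M-V/def2-TZVP, 62.0 kcal/mol. In its class, 85 steps computed alike, the same change comes to +2.7 kcal/mol in the median and to between +1.2 kcal/mol and +4.6 kcal/mol in eight of ten: this step lies inside that span. For a next step of this class computed alike, add the class's median to its barrier at B3LYP-D3(BJ)/def2-SVP and allow 1.9 kcal/mol either way for the barrier at ωB97M-V/def2-TZVP: it held in eight of ten or more of these steps. This step itself: 58.9 kcal/mol at B3LYP-D3(BJ)/def2-SVP against 62.0 kcal/mol at ωB97M-V/def2-TZVP, 3.1 kcal/mol apart; with the median added 61.6 kcal/mol, 0.4 kcal/mol apart: within the allowance. This step is itself among the 85 steps counted.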